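`[Pd+:2]<-1(<-[P:1](C)(C)C)(<-[CH2:5]=[CH:6]1C(=O)OC)(<-[P:3](C)(C)C)[c:4]1ncc(cc1-c1ccc(F)nc1)OC[C@H]1NCCC1`

A: Our organic partner is methyl acrylate, held side-on through C5 and C6 on Pd2, and Pd2 also holds a pyridine ring through C4.

B: Show me the whole step.

A: Here it is: `[Pd+:2]<-1(<-[P:1](C)(C)C)(<-[CH2:5]=[CH:6]1C(=O)OC)(<-[P:3](C)(C)C)[c:4]1ncc(cc1-c1ccc(F)nc1)OC[C@H]1NCCC1>>[Pd+:2]1(<-[P:3](C)(C)C)(<-[P:1](C)(C)C)<-[c:4]2(c(-c3ccc(nc3)F)cc(cn2)OC[C@H]2NCCC2)[CH2:5][C@H:6]1C(=O)OC`.

B: I read C5 as the terminal methylene of the alkene, with the ester on C6. C4 stands next to the ring nitrogen of the pyridine, and the neighbouring ring carbon bears an outer pyridine ring with a fluorine beside its nitrogen. An ether oxygen leads through a methylene group to a pyrrolidine, whose nitrogen carries a hydrogen and has no bond to the metal.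

A: The neural network potential OrbMol v2 yielded geometries and energies.

B: What kind of step is this?

A: The step is an insertion of an alkene into a bond between cationic palladium and an aryl carbon.

B: What else sits on the metal, and what is the overall charge?

A: In the starting complex Pd2 carries two trimethylphosphine ligands. The whole is a singly charged cation, treated without a counterion.

B: Which atoms take part?

A: As drawn, C4-C5 forms, Pd2-C5 breaks, Pd2-C4 loosens and C5-C6 drops from a double to a single bond. In the end form C5 is a methylene between C4 and C6, and C6 is a stereocentre bonded to Pd2 and carrying the ester.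

B: The drawing leaves me some questions. Does the alkene have to turn first?

A: At the start the alkene already lies in the plane of the other ligands, and the cost of turning it from an upright form is not counted.

B: Which atoms lie opposite each other on the metal?

A: On Pd2, C4 lies opposite P3 at the start and C6 opposite P1 at the end; rearranged forms were not computed.

B: And what becomes of C4 at the end?

A: At the end C4 still fills a site on Pd2, and the drawing gives this looser hold as an arrow.

B: How does the new bond develop?

A: Before the step C4-C5 is 2.58 Å, at the saddle point 2.01 Å, after the step 1.53 Å. C6-C5 is 1.42 Å at the saddle point, against 1.36 Å before the step and 1.53 Å after the step.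

B: And the contacts to the metal?

A: Before the step Pd2-C4 is 2.06 Å, at the saddle point 2.16 Å. Pd2-C5 passes from 2.37 Å before the step to 2.29 Å at the saddle and to 2.67 Å after the step. Pd2-C6 is 2.14 Å at the saddle point and 2.06 Å after the step.

B: What do the phosphines do?

A: Pd2-P3 is 2.41 Å before the step, 2.32 Å at the saddle and 2.25 Å after the step. Pd2-P1 runs from 2.29 Å through 2.33 Å at the saddle point to 2.39 Å.

B: Now the energies.

A: OrbMol v2 was fitted to ωB97M-V/def2-TZVPD, and a small network taught at this level on like steps corrected the electronic energies.

B: Where does the scale start?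

A: Gas-phase electronic energy is meant, measured from the first minimum. Going forward, the step climbs an activation barrier of 6.3 kcal/mol. The barrier rests on one initial conformer.

B: Where does it finish?

A: Counted from the start, the final form is 13.8 kcal/mol lower. From there the final form faces an activation barrier of 20.1 kcal/mol for the way back.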